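Which groups sit on the reacting atoms of this step, `CO[CH:3]1[CH2:7][N:9](C)[CH2:5]1>>CO[CH:3]=[CH2:5].C[N:9]=[CH2:7]`? C3 bears a methoxy group and one hydrogen, N9 bears a methyl group, and C5 and C7 are methylene carbons with two hydrogens each.

By its class are meant the steps of two public data sets, computed anew, that share its pattern of bonds formed, broken and changed in order between the same elements.

What is the reactant? `CO[CH:3]1[CH2:7][N:9](C)[CH2:5]1` is an azetidine, a saturated ring of four atoms as drawn: three carbons and one nitrogen. N9 is joined to C5 and to C7, and both of these carbons are joined to C3. The methoxy oxygen stands outside the ring on C3, and the methyl carbon stands outside the ring on N9. No atom carries a formal charge. C5 and C7 bear the same groups, and the ring reads the same from C3 to N9 in either direction, so as drawn the labels alone tell these two carbons apart.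

Which bonds break? C3-C7 breaks and N9-C5 breaks. These two ring bonds share no atom, so each ring atom keeps one ring bond of its two, and one molecule becomes two. At the saddle point the reacting atoms C3, C7, N9 and C5 form a ring of four atoms.

What is new in the products? C3-C5 rises to a double bond, which gives `[CH2:5]=[CH:3]OC`, methyl vinyl ether, with the methoxy group on C3 and a methylene end at C5. C7-N9 rises to a double bond, which gives `[CH2:7]=[N:9]C`, an imine with the methyl group on N9 and a methylene end at C7.

Counted from the minimum at the reactant end of the path: electronic energies, gas phase, geometries from B3LYP-D3(BJ)/def2-SVP throughout.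

Between B3LYP/def2-SVP and B3LYP-D3(BJ)/def2-SVP this step's barrier moves by -0.2 kcal/mol: from 88.9 kcal/mol to 88.7 kcal/mol.

That move has a median of -0.5 kcal/mol in its class (85 steps computed alike) and runs from -0.8 kcal/mol to +0.1 kcal/mol in eight of ten: this step lies inside that span.

Between B3LYP/def2-SVP and B3LYP-D3(BJ)/def2-SVP the class's median move is small, -0.5 kcal/mol: on a next step of this class computed alike it is the allowance that counts: 0.6 kcal/mol around the barrier at B3LYP/def2-SVP with the median added, as in eight of ten or more of these steps.

For this step too the sum came within the allowance: 88.4 kcal/mol, 0.3 kcal/mol from its barrier at B3LYP-D3(BJ)/def2-SVP; without the median added the miss is 0.2 kcal/mol; this step is itself among the 85 steps counted.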